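Take the step as drawn, `COC(=O)[C@@:2]12C[C@@H](C(F)(F)F)[C@@H:3]([CH:6]=[CH:7]1)[O:4][C:8]2=O>>COC(=O)[C:2]1=[CH:7][CH:6]=[CH:3][C@H](C(F)(F)F)C1.O=[C:8]=[O:4]`, and ask first which groups sit on the reacting atoms. C2 carries the ester group and is bonded to C8, the carbonyl carbon of the lactone bridge. C3 carries the ring oxygen O4, and its neighbour in the ring bears the trifluoromethyl group. C6 and C7 link C3 to C2 through a drawn double bond. What must change? C2-C8 and C3-O4 break, and C8 leaves with O4 as carbon dioxide. O4-C8 rises to a double bond. In the ring, C2-C7 and C6-C3 each rise to a double bond, and C7-C6 drops to a single bond. The step drawn here, read from left to right, is a retro-Diels-Alder loss of carbon dioxide from the bicyclic adduct of a 2-pyrone and an alkene.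

What should such a step cost? The forecaster reasoned that both bonds must stretch at once, and that the barrier should reflect this. It reasoned that conjugation with the ester should ease the lengthening of C2-C8. The trifluoromethyl group was thought to raise the barrier slightly by induction. And the far side of the step? The forecaster expected a clearly downhill reaction energy; it reasoned that the strong bonds of carbon dioxide and the conjugated diene should pay for it.

Any number needs its terms fixed beforehand. Unless something else is named, an energy here is an electronic energy at ωB97M-V/def2-TZVP on geometries from B3LYP-D3(BJ)/def2-SVP in the gas phase, and a barrier is counted from the reactant at its lowest located minimum. For the saddle point of this step, the calculation gives a barrier of 36.3 kcal/mol in electronic energy above the reactant at its lowest located minimum at ωB97M-V/def2-TZVP//B3LYP-D3(BJ)/def2-SVP in the gas phase. On the height of the climb, the blind forecast of 31.0 kcal/mol for the barrier in electronic energy above the reactant at its lowest located minimum at ωB97M-V/def2-TZVP//B3LYP-D3(BJ)/def2-SVP in the gas phase was 5.3 kcal/mol too low.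

Does that figure hang on the method? One test keeps the geometries and changes everything else about the energy. With the saddle point and the minima on both sides kept as optimised at B3LYP-D3(BJ)/def2-SVP, the barrier in electronic energy above the reactant at its lowest located minimum in the gas phase comes to 29.6 kcal/mol at B3LYP-D3(BJ)/def2-SVP, 36.2 kcal/mol at M06-2X/6-311+G(d,p), 33.2 kcal/mol at PBE0-D3(BJ)/def2-TZVP, 36.8 kcal/mol at ωB97X-D/def2-SVP and 36.3 kcal/mol at ωB97M-V/def2-TZVP. How far does each method stand from the one that made the geometries? Set against B3LYP-D3(BJ)/def2-SVP, M06-2X/6-311+G(d,p)//B3LYP-D3(BJ)/def2-SVP raises the barrier, counted from the reactant at its lowest located minimum, by 6.6 kcal/mol, both in electronic energy in the gas phase. For the next method, set against B3LYP-D3(BJ)/def2-SVP, PBE0-D3(BJ)/def2-TZVP//B3LYP-D3(BJ)/def2-SVP raises the barrier, counted from the reactant at its lowest located minimum, by 3.6 kcal/mol, both in electronic energy in the gas phase. For the last of them, set against B3LYP-D3(BJ)/def2-SVP, ωB97X-D/def2-SVP//B3LYP-D3(BJ)/def2-SVP raises the barrier, counted from the reactant at its lowest located minimum, by 7.2 kcal/mol, both in electronic energy in the gas phase.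

One question about the surroundings remains: what does a continuum around the molecule do? Going from the gas phase to a conductor-like polarizable continuum model of toluene at B3LYP-D3(BJ)/def2-SVP, in electronic energy, moves the barrier, counted from the reactant at its lowest located minimum, by 0.5 kcal/mol, which counts as about the same. Next, going from the gas phase to the SMD (solvation model based on density) continuum model of toluene at B3LYP-D3(BJ)/def2-SVP, in electronic energy, moves the barrier, counted from the reactant at its lowest located minimum, by 0.4 kcal/mol, which counts as about the same. Then, going from the gas phase to the SMD (solvation model based on density) continuum model of acetonitrile at B3LYP-D3(BJ)/def2-SVP, in electronic energy, moves the barrier, counted from the reactant at its lowest located minimum, by 0.7 kcal/mol, which counts as about the same.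

Where does the step lead? It ends with a reaction energy of -11.1 kcal/mol in electronic energy between the minima at the two ends of the path at ωB97M-V/def2-TZVP//B3LYP-D3(BJ)/def2-SVP in the gas phase. The same path carries a reaction energy of -15.5 kcal/mol in electronic energy between the minima at the two ends of the path at B3LYP-D3(BJ)/def2-SVP in the gas phase. The calculation also has a reaction energy of -7.8 kcal/mol in electronic energy between the separate, relaxed molecules of the two sides at ωB97M-V/def2-TZVP//B3LYP-D3(BJ)/def2-SVP in the gas phase. The blind forecast of -18.0 kcal/mol for the reaction energy in electronic energy between the separate, relaxed molecules of the two sides at ωB97M-V/def2-TZVP//B3LYP-D3(BJ)/def2-SVP in the gas phase was 10.2 kcal/mol too low.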